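Which bonds have to break in `CO[C@@:9]12[CH:1]=[CH:7][C@@H:8]([O:5][C:6]1=O)[CH:3]=[C:4]2SC>>CO[c:9]1[cH:1][cH:7][cH:8][cH:3][c:4]1SC.O=[C:6]=[O:5]`? C9-C6 and C8-O5 break, two bonds in all, and you will find no new bond joining atoms that were apart on the left.

As drawn, from left to right, this step is a retro-Diels-Alder loss of carbon dioxide from the bicyclic adduct of a 2-pyrone and an alkyne.

Now look at the left side. What is the reactant? It is a bicycle: a six-membered ring of carbons, spanned by a two-atom ester bridge. Take the two bridgeheads. C9 carries a methoxy group and the carbonyl carbon C6, while C8 carries a hydrogen and the ester oxygen O5. Two carbon paths run between them, C1 and C7 on one side, C3 and C4 on the other. C4 carries a methylthio group. C1-C7 and C4-C3 are the two double bonds of the ring as drawn.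

And what do you find on the right? Two separate molecules. One is a benzene ring, with its methoxy and methylthio groups on neighbouring carbons. Its other four carbons, C1, C7, C8 and C3, each carry a hydrogen. The other molecule is carbon dioxide, built from C6, O5 and the carbonyl oxygen of the bridge. O5-C6, a single bond in the bridge, rises to a double bond.

Both levels are run on one set of geometries, from B3LYP-D3(BJ)/def2-SVP; the energies are electronic, in the gas phase; a reaction energy is the difference between the separate, relaxed molecules of the two sides. The reaction energy of this step is -50.1 kcal/mol at B3LYP-D3(BJ)/def2-SVP, -55.5 kcal/mol at B3LYP-D3(BJ)/def2-TZVP, a shift of -5.4 kcal/mol. For this class (367 counted steps), shifts run from -6.1 kcal/mol to -4.8 kcal/mol in eight cases of ten, with a median of -5.2 kcal/mol; this step, one of those counted, lies inside that span. For a further step in this class, the estimate of the reaction energy at B3LYP-D3(BJ)/def2-TZVP is the value at B3LYP-D3(BJ)/def2-SVP less 5.2 kcal/mol, with a margin of 0.9 kcal/mol, as far as that span reaches from the median; the margin is on the shift between the two levels alone, not on how accurate either level is. Applied to this step, the rule turns -50.1 kcal/mol into -55.3 kcal/mol (less 5.2 kcal/mol), where B3LYP-D3(BJ)/def2-TZVP gives -55.5 kcal/mol; 0.2 kcal/mol apart, inside the margin. With the geometries unchanged, a better level, ωB97M-V/def2-TZVP, gives this step a reaction energy of -46.0 kcal/mol.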